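`C[N+:7](=[CH2:8])[CH2-:6].COC(=O)C[C:1](C)=[CH2:2]`

Study notes: ylide plus substituted alkene, one position varied.

Read the drawing first. The dipole is the same in every member, `C[N+:7](=[CH2:8])[CH2-:6]`: N7 carries a methyl group and stands between two methylene ends, C6 and C8. The alkene always has a bare methylene end, C2, and a substituted end, C1. C1 bears a methyl group in all four, and beside it stands the group that varies, directly on a reacting atom. C2 looks the same in every member; the differences all start at C1.

The four alkenes as drawn: `C=C(C)CC(=O)OC` with the (methoxycarbonyl)methyl group, `C=C(C)CCC` with propyl, `C=C(C)C1OCCO1` with the 1,3-dioxolan-2-yl group, `C=C(C)C1CCC1` with cyclobutyl.

One full reaction, to keep the labels straight: `C[N+:7](=[CH2:8])[CH2-:6].COC(=O)C[C:1](C)=[CH2:2]>>COC(=O)C[C@:1]1(C)[CH2:6][N:7](C)[CH2:8][CH2:2]1`. Two bonds form, C8-C2 and C6-C1. C2-C1 drops to a single bond, and so does C8-N7. The product is a saturated five-membered ring holding N7, here `COC(=O)C[C@@:1]1(C)[CH2:2][CH2:8][N:7](C)[CH2:6]1`, and C1 ends up with four carbon neighbours. At the transition state the reacting atoms form a ring of five atoms.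

Now group by what is attached to C1. In the (methoxycarbonyl)methyl and propyl members a methylene carbon is bonded to C1, the start of an open chain. In the 1,3-dioxolan-2-yl and cyclobutyl members a ring carbon is bonded to C1, and it carries a single hydrogen. Sort by heteroatoms and the pairs change: the 1,3-dioxolan-2-yl group has two oxygens on that attached carbon, the (methoxycarbonyl)methyl group has its ester carbon bonded to the methylene, and propyl and cyclobutyl hold only carbon and hydrogen.

From these drawings one would expect the group on C1 to matter in two ways. The forecaster reasoned that the ylide would be nucleophilic at its end carbons. It expected easier attack on an alkene whose group pulled electron density out of the double bond. It also expected a higher barrier from groups that pushed electron density in or took up room around C1. Two oxygens on the attached carbon should withdraw strongly, and the forecaster expected that the 1,3-dioxolan-2-yl member would have the lowest barrier. The ester should withdraw only mildly, but the forecaster thought the flexible chain would leave C1 open, and it expected that the (methoxycarbonyl)methyl member would come second. The forecaster judged propyl weakly donating and expected that it would come third. Cyclobutyl should donate like propyl, and the forecaster expected that its branched carbon on C1 would give the highest barrier.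

Time for numbers. What follows is electronic energy at ωB97M-V/def2-TZVP on geometries from B3LYP-D3(BJ)/def2-SVP in the gas phase, with each barrier counted from the separated molecules, wherever nothing else is named. The members are compared by their endo transition states, and the exo ones are left out.

On the sequence of barriers, the blind forecast that the barriers would rise in the order the 1,3-dioxolan-2-yl member, the (methoxycarbonyl)methyl member, the propyl member and the cyclobutyl member holds as far as the calculation tells them apart: in rising order of the barrier in electronic energy above the separated molecules at ωB97M-V/def2-TZVP//B3LYP-D3(BJ)/def2-SVP in the gas phase: the 1,3-dioxolan-2-yl member, -1.0 kcal/mol; the (methoxycarbonyl)methyl member, 0.8 kcal/mol; the cyclobutyl member, 2.1 kcal/mol, and the propyl member, 2.4 kcal/mol, about the same. The series covers a range of 3.4 kcal/mol between the lowest and the highest value of the barrier in electronic energy above the separated molecules at ωB97M-V/def2-TZVP//B3LYP-D3(BJ)/def2-SVP in the gas phase in the series.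

Now the products: computed, the four stand in rising order of the reaction energy in electronic energy between the separate, relaxed molecules of the two sides at ωB97M-V/def2-TZVP//B3LYP-D3(BJ)/def2-SVP in the gas phase: the 1,3-dioxolan-2-yl member, -75.5 kcal/mol, and the (methoxycarbonyl)methyl member, -75.2 kcal/mol, about the same; the cyclobutyl member, -72.5 kcal/mol, and the propyl member, -72.0 kcal/mol, about the same.

Does the reaction energy go along with the barrier here?

Among the four members, in every pair that differs in both, the lower barrier in electronic energy above the separated molecules at ωB97M-V/def2-TZVP//B3LYP-D3(BJ)/def2-SVP in the gas phase goes with the lower reaction energy between the separate, relaxed molecules of the two sides; in one further pair the barrier differs though the reaction energy does not.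

Now the transition states themselves. Bond orders are Wiberg bond orders in the IAO basis and charges are IAO charges, at B3LYP-D3(BJ)/def2-SVP. The transition state is early in all four members.

How much new bonding is there at that point? The two forming bonds have made 22% of their change in bond order on average at the transition state of the (methoxycarbonyl)methyl member; the two forming bonds have made 24% of their change in bond order on average at the transition state of the propyl member. The two forming bonds have made 19% of their change in bond order on average at the transition state of the 1,3-dioxolan-2-yl member; the two forming bonds have made 25% of their change in bond order on average at the transition state of the cyclobutyl member.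

How evenly do the two forming bonds move? For the two open chains the calculation has a synchronicity of 0.97 at the transition state of the (methoxycarbonyl)methyl member and a synchronicity of 0.98 at the transition state of the propyl member. The two ring groups show a synchronicity of 0.93 at the transition state of the 1,3-dioxolan-2-yl member and a synchronicity of 0.98 at the transition state of the cyclobutyl member. Bond by bond, C8-C2 and C6-C1 are about equally far along at the transition state of the 1,3-dioxolan-2-yl member.

Then the charges on the alkene carbons. At the unsubstituted carbon the optimised structures put the four in rising order of the charge on C2 at the transition state: the (methoxycarbonyl)methyl member, -0.33 e, and the cyclobutyl member, -0.33 e, and the propyl member, -0.33 e, about the same; the 1,3-dioxolan-2-yl member, -0.30 e. At the substituted carbon the four stand in rising order of the charge on C1 at the transition state: the 1,3-dioxolan-2-yl member, -0.03 e; the (methoxycarbonyl)methyl member, 0.00 e, and the cyclobutyl member, 0.00 e, and the propyl member, 0.00 e, about the same.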